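What has to be made and broken to get from the left side to the right side of `C[O:2][C:4](=[CH2:9])[C:1](=[OH+])/[CH:3]=[CH:6]/Cl>>C[O:2][C+:4]1[CH2:9][C@@H:6](Cl)[CH:3]=[C:1]1O`?

The step drawn here, read from left to right, is a Nazarov cyclisation.

The bond to be made is C9-C6, a new carbon-carbon bond between the two ends of a chain. Nothing in the drawing is broken outright, and the other drawn changes are changes of bond order. C9-C4 drops to a single bond. C3-C6 also drops to a single bond. C1-C3 rises to a double bond, and the bond from C1 to its oxygen drops to a single bond.

Now let us read the reactant along its chain of five carbons, in the sequence C9, C4, C1, C3, C6. C9 is a methylene end, joined by a double bond to C4. C4 carries a methoxy group through O2. C1, the middle carbon of the chain, bears an oxygen that has one hydrogen on it. That oxygen is joined to C1 by a double bond, and it holds the positive charge as drawn. C3 and C6 each bear one hydrogen and are joined by a double bond. C6 also bears a chlorine, which stands trans to C1 across C3-C6 in the drawing. The reactant is an open-chain cation with no ring.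

The product is also a cation, and it has a five-membered carbon ring, closed by C9-C6. C6 is now a stereocentre bearing chlorine and one hydrogen, and C9 is a ring methylene. The ring double bond is C1-C3, with a hydroxyl group on C1. The positive charge is drawn on C4, which still bears the methoxy group through O2.

B3LYP-D3(BJ)/def2-SVP, gas phase, for energies, geometries and harmonic frequencies alike; in this class one molecule passes through the saddle point, and both barriers count from the reactant at its lowest located minimum.

Added here is the change in zero-point energy, the energy that a molecule's vibrations keep even at absolute zero.

A correction of -0.7 kcal/mol leads from 22.8 kcal/mol in electronic energy to 22.1 kcal/mol with zero-point energy.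

133 reactions counted for the class: a median correction of -0.8 kcal/mol, four in five between -1.0 kcal/mol and -0.5 kcal/mol.

Taking 0.8 kcal/mol off the electronic barrier of each of these reactions gave the one with zero-point energy to within 0.3 kcal/mol in at least four cases in five: the margin to keep.

Here: 22.8 kcal/mol less 0.8 kcal/mol leaves 22.0 kcal/mol, against 22.1 kcal/mol computed: 0.1 kcal/mol apart, inside the margin.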